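`COC(=O)[C:4]1=[CH:7]C[CH:5]=[CH:6]1.c1coc(C[CH:9]=[O:3])n1`

The forecaster's first thought on seeing the structures concerned the ester group on C4 in this reaction: `COC(=O)[C:4]1=[CH:7]C[CH:5]=[CH:6]1.c1coc(C[CH:9]=[O:3])n1>>COC(=O)[C:4]1=[CH:6][C@H:5]2C[C@@H:7]1[O:3][C@H:9]2Cc1ncco1`. As drawn, from left to right, this step is a hetero-Diels-Alder reaction of a diene with a heterodienophile. Partner A is `COC(=O)[C:4]1=[CH:7]C[CH:5]=[CH:6]1`, which bears C4, C5, C6 and C7, and partner B is `[O:3]=[CH:9]Cc1ncco1`, which bears O3 and C9. As drawn, C5-C9 and C7-O3 form, C9-O3 drops to a single bond, C5-C6 and C4-C7 drop to single bonds, and C4-C6 rises to a double bond. The ester stands on C4 of a five-membered ring, and one methylene carbon links C7 to C5.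

The forecaster reasoned that this ester should pull electron density from the diene, most of all from its own terminus C7. It reasoned that C5 would then be the most nucleophilic carbon of the diene. The forecaster thought that the carbonyl carbon C9 should be the electrophilic end of the aldehyde. It expected C5-C9 to lead the way with a short distance at the saddle point. The forecaster expected C7-O3 to stay long, since an electron-poor carbon would have to bond to the less electrophilic oxygen. The forecaster concluded that the overall degree of progress should be intermediate, and it judged the transition state central. The forecaster judged the pairing of an uncatalysed aldehyde with an ester-bearing diene to be electronically mismatched. It reasoned that joining two molecules into one would add an entropic penalty. It expected both costs to enter the free-energy barrier.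

In the calculation, the path has a single stage, and the reacting atoms form a ring of six atoms at an endo transition state. The carbon end of the aldehyde comes first in this account, and the calculation has C5-C9 measuring 1.99 Å at the transition state. The forecast of 2.05 Å for C5-C9 turned out 0.06 Å too long, which counts as a hit. The oxygen end shows C7-O3 measuring 2.02 Å. The forecast of 2.50 Å for C7-O3 turned out 0.48 Å too long. The path closes with C5-C9 measuring 1.57 Å at the product end of the path and C7-O3 measuring 1.46 Å.

Distances alone leave the bonding unquantified. The charges are IAO charges and the bond orders are of Wiberg's kind, in the IAO basis, at B3LYP-D3(BJ)/def2-SVP. The bond order of C5-C9 at the transition state, 0.50, is larger than that of C7-O3, 0.36. The carbons of partner A show a bond order of 1.39 for C6-C4 at the transition state, a bond order of 1.35 for C5-C6 and a bond order of 1.35 for C4-C7. The old carbonyl link stands at a bond order of 1.40 for C9-O3. As for progress, C5-C9 has covered 52% of the way to its product bond order, while C7-O3 has covered 39% of the way to its product bond order. The two forming bonds have made 46% of their change in bond order on average. The blind forecast that the transition state would be central holds: this is a central transition state.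

The energies remain. The setting, unless another is named: free energy (harmonic, 1 M), ωB97M-V/def2-TZVP//B3LYP-D3(BJ)/def2-SVP, the gas phase, with a barrier measured from the separated molecules. The step carries a 3.5 kcal/mol reaction energy between the separate, relaxed molecules of the two sides, in free energy (harmonic, 1 M) at ωB97M-V/def2-TZVP//B3LYP-D3(BJ)/def2-SVP in the gas phase. The frontier orbitals of partner A are the HOMO of partner A at -6.4 eV at B3LYP-D3(BJ)/def2-SVP and the LUMO of partner A at -1.4 eV at B3LYP-D3(BJ)/def2-SVP. Those of partner B are the HOMO of partner B at -6.8 eV at B3LYP-D3(BJ)/def2-SVP and the LUMO of partner B at -1.0 eV at B3LYP-D3(BJ)/def2-SVP. Across the two pairings, the gap from the HOMO of partner A to the LUMO of partner B at B3LYP-D3(BJ)/def2-SVP, 5.4 eV, and the gap from the HOMO of partner B to the LUMO of partner A at B3LYP-D3(BJ)/def2-SVP, 5.4 eV, are about the same. Turning to the cost of reaching this geometry, the electronic distortion energy of partner A at B3LYP-D3(BJ)/def2-SVP in the gas phase, 23.3 kcal/mol, is larger than that of partner B, 16.5 kcal/mol. Opposite that cost stands an electronic interaction energy of -27.4 kcal/mol between the two distorted partners at the transition state at B3LYP-D3(BJ)/def2-SVP in the gas phase. The height of the climb begins with a barrier that comes to 12.3 kcal/mol above the separated molecules, in electronic energy at B3LYP-D3(BJ)/def2-SVP in the gas phase. The step then shows a barrier that comes to 31.7 kcal/mol above the separated molecules, in free energy (harmonic, 1 M) at ωB97M-V/def2-TZVP//B3LYP-D3(BJ)/def2-SVP in the gas phase. The blind forecast of 32.0 kcal/mol for the barrier in free energy (harmonic, 1 M) above the separated molecules at ωB97M-V/def2-TZVP//B3LYP-D3(BJ)/def2-SVP in the gas phase turned out 0.3 kcal/mol too high, which counts as a hit.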